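What can be read off the structures comes first. In `C/[N:9]=[N+:3](\C)[N-:5]C(C)=O` a chain of three nitrogens runs from N5 through N3 to N9. N5 carries the acetyl group and the formal negative charge, N3 carries a methyl group and the formal positive charge, and N9 carries a methyl group. In `C[C:2]#[C:6]SC` the triple bond C6-C2 has a methylthio group on C6 and a methyl group on C2, and neither alkyne carbon bears hydrogen. The step as drawn is `CC(=O)[N-:5]/[N+:3](C)=[N:9]/C.CS[C:6]#[C:2]C>>CS[C:6]1=[C:2](C)[N:5](C(C)=O)[N:3](C)[N:9]1C`.

As drawn, from left to right, this step is a 1,3-dipolar cycloaddition of an azimine to an alkyne.

N9-C6 and N5-C2 form, and a ring of five atoms closes. N9-N3 drops to a single bond, and C6-C2 is drawn double in `CSC1=C(C)N(C(C)=O)N(C)N1C`.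

Two things remain open. How high is the saddle point between these two ends, and how far does the answer depend on what is counted? A height needs its terms fixed: unless something else is named, an energy here is an electronic energy at ωB97M-V/def2-TZVP on geometries from B3LYP-D3(BJ)/def2-SVP in the gas phase, and a barrier is counted from the separated molecules. On that footing the calculation gives a 10.1 kcal/mol barrier in electronic energy above the separated molecules at ωB97M-V/def2-TZVP//B3LYP-D3(BJ)/def2-SVP in the gas phase.

Is that bare figure the one to trust? A sceptic asks first about the vibrations. With zero-point energy in the count, the step has an 11.3 kcal/mol barrier in electronic energy with zero-point energy above the separated molecules at ωB97M-V/def2-TZVP//B3LYP-D3(BJ)/def2-SVP in the gas phase. As a cross-check, going from electronic energy to electronic energy with zero-point energy at B3LYP-D3(BJ)/def2-SVP in the gas phase raises the barrier, counted from the separated molecules, by 1.2 kcal/mol.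

What do the thermal terms do? In enthalpy the step shows a 10.7 kcal/mol barrier in enthalpy above the separated molecules at ωB97M-V/def2-TZVP//B3LYP-D3(BJ)/def2-SVP in the gas phase. Here too there is a cross-check: going from electronic energy to enthalpy at B3LYP-D3(BJ)/def2-SVP in the gas phase moves the barrier, counted from the separated molecules, by 0.6 kcal/mol, which counts as about the same.

And the free energy? For this kind the step has a 25.7 kcal/mol barrier in free energy (harmonic, 1 atm) above the separated molecules at ωB97M-V/def2-TZVP//B3LYP-D3(BJ)/def2-SVP in the gas phase.

Going from electronic energy to free energy (harmonic, 1 atm) at B3LYP-D3(BJ)/def2-SVP in the gas phase raises the barrier, counted from the separated molecules, by 15.6 kcal/mol.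

Is that figure the last word? With the low modes treated after Grimme, the calculation arrives at a 25.6 kcal/mol barrier in free energy (low modes after Grimme, 1 atm) above the separated molecules at ωB97M-V/def2-TZVP//B3LYP-D3(BJ)/def2-SVP in the gas phase.

One choice is still unexamined, the reference state. The standard state of a free energy for dissolved species is the fixed reference concentration at which every species is counted. On that reference the step has a 23.8 kcal/mol barrier in free energy (harmonic, 1 M) above the separated molecules at ωB97M-V/def2-TZVP//B3LYP-D3(BJ)/def2-SVP in the gas phase. With the Grimme treatment as well, the step shows a 23.8 kcal/mol barrier in free energy (low modes after Grimme, 1 M) above the separated molecules at ωB97M-V/def2-TZVP//B3LYP-D3(BJ)/def2-SVP in the gas phase.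

Where does the step lead? The path has a -49.0 kcal/mol reaction energy in electronic energy between the minima at the two ends of the path at B3LYP-D3(BJ)/def2-SVP in the gas phase. It also shows a -50.8 kcal/mol reaction energy in electronic energy between the minima at the two ends of the path at ωB97M-V/def2-TZVP//B3LYP-D3(BJ)/def2-SVP in the gas phase.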